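What does it cost to turn this open chain into a ring? I start from the drawing: `COC(OC)[C:7]#[N+:9][C-:6](C)[CH:1]=[CH2:5]>>COC(OC)[C:7]1=[N:9][C:6](C)=[CH:1][CH2:5]1`. As drawn, from left to right, this step is a 1,5-electrocyclisation of a C-vinyl nitrile ylide.

I read the left side atom by atom. C7 holds a carbon with two methoxy groups and is triple-bonded to N9. N9 carries the formal positive charge, and C6 carries the formal negative charge. C6 also holds a methyl group and C1, and C1 is double-bonded to the methylene end, C5. On the right, C7, N9, C6, C1 and C5 make a five-membered ring.

So one bond forms, C7-C5, and none breaks. C1-C5 drops to a single bond. C6-C1 rises to a double bond, and C7-N9 drops to a double bond.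

How wide is the gap at the saddle point? The optimised structure has a C7-C5 distance of 2.44 Å at the transition state. Against that stands a C7-C5 distance of 1.51 Å at the product end of the path.

How far has each bond moved by then? For this question, the bond orders are of Wiberg's kind, in the IAO basis and the charges are IAO charges, at B3LYP-D3(BJ)/def2-SVP. I find C7-C5 with a bond order of 0.31 at the transition state, and C7-C5 has made 25% of its change in bond order. The chain around it shows C6-C1 with a bond order of 1.31, C1-C5 with a bond order of 1.60 and C6-N9 with a bond order of 1.38. The transition state is early, and the path runs in one stage.

Which end of the new bond shifts in charge on the way there? I check each end in turn. One end has a charge of -0.09 e on C7 at the reactant end of the path and a charge of 0.00 e on C7 at the transition state. The other end has a charge of -0.29 e on C5 at the reactant end of the path and a charge of -0.31 e on C5 at the transition state.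

Now I can settle the cost. For energies, unless something else is named, an energy here is an electronic energy at ωB97M-V/def2-TZVP on geometries from B3LYP-D3(BJ)/def2-SVP in the gas phase and a barrier is counted from the minimum at the reactant end of the path. The ring closure needs a barrier that comes to 9.7 kcal/mol above the minimum at the reactant end of the path, in electronic energy at ωB97M-V/def2-TZVP//B3LYP-D3(BJ)/def2-SVP in the gas phase.

Where does the step end? The ring closes the path with a reaction energy that comes to -51.4 kcal/mol between the minima at the two ends of the path, in electronic energy at ωB97M-V/def2-TZVP//B3LYP-D3(BJ)/def2-SVP in the gas phase.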